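At the reactant end of the path there is one molecule on my page, `C[Se@@:9](=[O:3])[CH2:6][CH2:2]c1ccc(OC(F)(F)F)cc1`. I read it the way I read any substrate, starting at the selenium. Se9 carries a methyl group, the oxygen O3 on a drawn double bond, and the methylene carbon C6. C6 is joined to C2, and C2 carries the hydrogen H2 and a benzene ring. Opposite that chain the ring bears a trifluoromethoxy group, and nothing in the drawing touches it.

The whole change as drawn is `C[Se@@:9](=[O:3])[CH2:6][CH2:2]c1ccc(OC(F)(F)F)cc1>>C[Se:9][OH:3].FC(F)(F)Oc1ccc([CH:2]=[CH2:6])cc1`. The step drawn here, read from left to right, is a selenoxide syn elimination. On the right-hand side stand two molecules: `C[Se]O`, with selenium, oxygen and hydrogen in a row, and the alkene `C=Cc1ccc(OC(F)(F)F)cc1`.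

Counting bonds from the drawing, one forms and two break. H2-O3 forms. H2-C2 breaks. C6-Se9 breaks. C2-C6 rises to a double bond, and Se9-O3 drops to a single bond. In plain terms, O3 takes H2 off C2, and C6 comes away from Se9. The methyl group stays on Se9 from left to right, and the aryl ring stays on C2. What I care about as a bench chemist is the height of the climb and the way the bonds go, and the drawings alone leave both open.

Two conventions come with the calculation. For the energies, barriers are counted from the minimum at the reactant end of the path; unless something else is named they are given in electronic energy, in the gas phase, at B3LYP-D3(BJ)/def2-SVP. For the bonds, the charges are IAO charges and the bond orders are of Wiberg's kind, in the IAO basis.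

Watch H2, which has to travel from C2 to O3, and the C6-Se9 bond: at 25% of the stretch of the path in which the bonds change the electronic energy at B3LYP-D3(BJ)/def2-SVP in the gas phase is 12.5 kcal/mol above the minimum at the reactant end of the path, with H2-O3 at 1.61 Å (bond order 0.15), H2-C2 at 1.14 Å (0.75), C6-Se9 at 2.29 Å (0.70).

Where along this stretch does the transition state lie? The transition state comes at 38% of the stretch of the path in which the bonds change. Judged by how far the bond changes have come, the transition state is central.

How high does the energy stand there? The calculation gives a barrier in electronic energy above the minimum at the reactant end of the path at B3LYP-D3(BJ)/def2-SVP in the gas phase that comes to 17.1 kcal/mol. Beside it stands a barrier in electronic energy above the minimum at the reactant end of the path at ωB97M-V/def2-TZVP//B3LYP-D3(BJ)/def2-SVP in the gas phase that comes to 23.3 kcal/mol.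

Now the two bonds to H2. Do H2-C2 and H2-O3 change together, or one after the other? Along the path H2-C2 and H2-O3 change together. In the calculation, H2-C2 is half changed at 38% of the stretch of the path in which the bonds change, and H2-O3 is half changed at 39% of that stretch.

What of C6-Se9, the bond to the selenium? C6-Se9 is half changed at 43% of that stretch. For this step, along the path the bonds change in one stage.

Turn once more to O3, C2 and Se9, and read the same three bonds: at 74% of the stretch of the path in which the bonds change the electronic energy at B3LYP-D3(BJ)/def2-SVP in the gas phase is 2.4 kcal/mol above the minimum at the reactant end of the path, with H2-O3 at 0.99 Å (bond order 0.79), H2-C2 at 1.91 Å (0.07), C6-Se9 at 2.67 Å (0.17).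

At 74% of that stretch the path is not yet at its end: the energy there lies 9.9 kcal/mol above the minimum at the product end of the path. The calculation finds a reaction energy in electronic energy between the minima at the two ends of the path at B3LYP-D3(BJ)/def2-SVP in the gas phase that comes to -7.5 kcal/mol.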